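Which bonds change in this step, and how high is its barrier?

Start with the groups in the drawing: `CC[c:9]1[n:5][n:3](C)[c:1](=O)[o:7]1>>CC[C:9]#[N+:5][N-:3]C.O=[C:1]=[O:7]`. An ethyl group sits on C9, a methyl group sits on N3, and C1 carries a carbonyl oxygen outside the ring. N5 and O7 are the two ring atoms that carry nothing beyond their ring bonds.

As drawn, from left to right, this step is a loss of carbon dioxide from a 1,3,4-oxadiazol-2(3H)-one to a nitrile imine.

Let us go round the reactant slowly, atom by atom, as `CC[c:9]1[n:5][n:3](C)[c:1](=O)[o:7]1` draws it. The reactant is a five-membered ring. Its ring atoms run from C9 to N5, on to N3, on to C1, on to O7, and back to C9. Written with localised bonds, C9-N5 is the double bond of the ring, and N3 has three single bonds: to N5, to C1 and to the carbon of its methyl group. C1 stands between N3 and O7 and holds the carbonyl oxygen by a double bond. O7 links C1 to C9. The drawing of the reactant has no formal charges.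

Now compare the two sides. Two ring bonds break: C9-O7 and N3-C1. These two breaks cut the ring into two molecules. One of them holds C1 and both oxygens, and there C1-O7 rises to a double bond, giving `O=C=O`. The other is the open chain `CC[C:9]#[N+:5][N-:3]C`. In it, C9-N5 rises to a triple bond, and C9 keeps its ethyl group. N5 bears a positive formal charge, and N3 bears a negative formal charge beside its methyl group.

Both barriers are electronic energies in the gas phase, counted from the reactant at its lowest located minimum, on geometries from B3LYP-D3(BJ)/def2-SVP.

From M06-2X/def2-TZVP to ωB97M-V/def2-TZVP this step's barrier goes from 58.3 kcal/mol to 59.7 kcal/mol: by +1.4 kcal/mol.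

In its class, 82 steps computed alike, the same change comes to +0.8 kcal/mol in the median and to between +0.5 kcal/mol and +1.4 kcal/mol in eight of ten: this step lies at the upper edge of that span.

A next step of this class computed alike: its barrier at M06-2X/def2-TZVP plus the class's median, give or take 0.6 kcal/mol, is what to expect at ωB97M-V/def2-TZVP: it held in eight of ten or more of these steps.

On this step itself 58.3 kcal/mol with the median added gives 59.1 kcal/mol, 0.6 kcal/mol from the 59.7 kcal/mol at ωB97M-V/def2-TZVP: within that allowance; with nothing added the two barriers lie 1.4 kcal/mol apart; this step is one of the 82 steps counted.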